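`C1CC1C1CC[C:8](=[O+:5][O-:6])[CH2:2]C1`

The substrate is a six-membered carbocycle with a cyclopropyl group on one ring carbon and a carbonyl oxide on the carbon opposite. In the labelled drawing that oxide carbon is C8, doubly bonded to the positively charged O5, and O5 carries the negatively charged end oxygen O6. Next to C8 stands the ring carbon C2, which holds H2. The step as drawn is `C1CC1C1CC[C:8](=[O+:5][O-:6])[CH2:2]C1>>C1CC1[C@@H]1CC[C:8]([O:5][OH:6])=[CH:2]C1`. As drawn, from left to right, this step is a 1,4-shift of a hydrogen from the syn alkyl group of a carbonyl oxide to its end oxygen. The H2-C2 bond breaks and the H2-O6 bond forms. In the same step, C2-C8 rises to a double bond and C8-O5 drops to a single bond. How high does the saddle point of this shift stand above the carbonyl oxide? Does that height stay the same from one kind of energy to the next? And from which point is it counted?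

Throughout, unless the sentence names something else, read every energy as electronic energy at ωB97M-V/def2-TZVP on geometries from B3LYP-D3(BJ)/def2-SVP in the gas phase and every barrier as measured from the reactant at its lowest located minimum. On that footing the calculation finds a 14.9 kcal/mol barrier in electronic energy above the reactant at its lowest located minimum at ωB97M-V/def2-TZVP//B3LYP-D3(BJ)/def2-SVP in the gas phase. With zero-point energy included, the step has a 12.2 kcal/mol barrier in electronic energy with zero-point energy above the reactant at its lowest located minimum at ωB97M-V/def2-TZVP//B3LYP-D3(BJ)/def2-SVP in the gas phase. Enthalpy gives an 11.9 kcal/mol barrier in enthalpy above the reactant at its lowest located minimum at ωB97M-V/def2-TZVP//B3LYP-D3(BJ)/def2-SVP in the gas phase. Next comes the free energy, which in its harmonic form shows a 12.8 kcal/mol barrier in free energy (harmonic, 1 atm) above the reactant at its lowest located minimum at ωB97M-V/def2-TZVP//B3LYP-D3(BJ)/def2-SVP in the gas phase. Treating the low modes after Grimme gives a 12.6 kcal/mol barrier in free energy (low modes after Grimme, 1 atm) above the reactant at its lowest located minimum at ωB97M-V/def2-TZVP//B3LYP-D3(BJ)/def2-SVP in the gas phase.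

The standard state of a free energy for dissolved species is the reference concentration to which that free energy is referred, the same for every species. On this footing the harmonic treatment gives a 12.8 kcal/mol barrier in free energy (harmonic, 1 M) above the reactant at its lowest located minimum at ωB97M-V/def2-TZVP//B3LYP-D3(BJ)/def2-SVP in the gas phase. The Grimme treatment of the low modes gives a 12.6 kcal/mol barrier in free energy (low modes after Grimme, 1 M) above the reactant at its lowest located minimum at ωB97M-V/def2-TZVP//B3LYP-D3(BJ)/def2-SVP in the gas phase.

Only one molecule reacts, so the question of separated partners falls away. A second zero for the count yields a 14.9 kcal/mol barrier in electronic energy above the minimum at the reactant end of the path at ωB97M-V/def2-TZVP//B3LYP-D3(BJ)/def2-SVP in the gas phase.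

The path ends at `[OH:6][O:5][C:8]1=[CH:2]C[C@H](C2CC2)CC1`, where C8 carries the oxygen chain ending in H2. How does this product stand against the carbonyl oxide in energy? The step has a reaction energy of -20.5 kcal/mol in electronic energy between the minima at the two ends of the path at ωB97M-V/def2-TZVP//B3LYP-D3(BJ)/def2-SVP in the gas phase. The path also has a reaction energy of -18.2 kcal/mol in electronic energy between the minima at the two ends of the path at B3LYP-D3(BJ)/def2-SVP in the gas phase.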